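Which bonds have to be made and broken in `CO[C:2](=[CH2:1])/[CH:4]=[CH:3]/CCC/[CH:5]=[CH:6]/C(F)(F)F>>CO[C:2]1=[CH:4][C@@H:3]2CCC[C@H:5]2[C@H:6](C(F)(F)F)[CH2:1]1`? Two bonds have to form, C1-C6 and C3-C5. No bond breaks outright. Three double bonds change instead: C1-C2 drops to a single bond, C4-C3 drops to a single bond and C6-C5 drops to a single bond, while C2-C4 rises to a double bond. So you start with three double bonds and finish with one.

What are you looking at? Read along the chain. C1 is a methylene end, doubly bonded to C2. C2 carries the methoxy group and is singly bonded to C4, and C4 is doubly bonded to C3. So C1, C2, C4 and C3 make up a diene, with C1 and C3 as its two ends. Mind the labels here: C4 is the inner carbon and C3 the outer one. From C3 a chain of three methylene groups runs to C5, and C5 is doubly bonded to C6, which carries the trifluoromethyl group. The alkene and the diene belong to one molecule, so this molecule reacts with itself.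

Which ends meet? C1 bonds to C6, the carbon with the trifluoromethyl group, and C3 bonds to C5, the carbon at the end of the chain. Now walk round the product as drawn: C1, C2, C4, C3, C5, C6 and back to C1 makes a six-membered ring. And the chain? C3, the three methylene groups and C5 make a five-membered ring, which shares the C3-C5 bond with the six-membered ring. Where is the methoxy group now? It stays on C2, which has its double bond to C4, so the product is an enol ether. C1 is a ring methylene group, and the product as drawn has three stereocentres, at C3, C5 and C6.

How high is the barrier to all of this?

Each number in a solvent rests on single points at the gas-phase geometries, in electronic energy at B3LYP-D3(BJ)/def2-SVP, and is set against the gas phase; the barrier is counted from the minimum at the reactant end of the path; up to 0.5 kcal/mol counts as about the same.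

For this step the calculation gives a barrier of 20.1 kcal/mol in the gas phase.

In acetonitrile the conductor-like model raises the barrier by 0.4 kcal/mol and SMD raises it by 0.7 kcal/mol: the first counts as about the same as in the gas phase.

In toluene the conductor-like model raises the barrier by 0.2 kcal/mol and SMD raises it by 0.5 kcal/mol: both count as about the same as in the gas phase.

Acetonitrile and toluene leave the barrier about where the other does, 0.2 kcal/mol apart, both in the conductor-like model.

By charge is meant the IAO charge.

The labelled atoms are the four diene carbons C1, C2, C4 and C3 and the two alkene carbons C5 and C6: at them C1-C6 and C3-C5 form, C2-C4 rises to a double bond, and C1-C2, C4-C3 and C6-C5 each drop to a single bond.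

At the transition state the labelled atoms bear about as much charge, signs aside, as at the reactant end of the path.

Take 100 steps computed alike whose labelled atoms bear about as much charge, signs aside, at the transition state: acetonitrile in the conductor-like model lowers the barrier in 47 of them, leaves it about the same in 35 and raises it in 18; this step is among the 35 with about the same barrier; in SMD acetonitrile raises this step's barrier.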